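On seeing `C=CCCC(=C)c1ccncc1` drawn on both sides of the arrow, the forecaster thought of a rearrangement that returns the same molecule. The labelled reaction is `c1cc([C:5]([CH2:3][CH2:1][CH:6]=[CH2:2])=[CH2:7])ccn1>>c1cc([C:5](=[CH2:3])[CH2:7][CH2:2][CH:6]=[CH2:1])ccn1`. Read off the drawing, the chain runs from the terminal methylene C2 through C6, C1 and C3 to C5, and C5 carries both the pyridyl ring and the exocyclic methylene C7. C1-C3 breaks in the middle of the chain and C2-C7 forms between the two methylene ends. C6-C1 rises to a double bond and C3-C5 rises to a double bond. C2-C6 drops to a single bond and C5-C7 drops to a single bond. The six reacting atoms form a ring of six atoms at the transition state, and the shape asked about is the boat.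

The forecaster reasoned that identical molecules at both ends should place the saddle point at the midpoint of the path. It therefore expected the breaking and the forming bond to be equal in length and the transition state to be central. For the barrier, the forecaster argued that the boat should offer poorer overlap between the two three-carbon halves than a chair would. It expected the boat to be costly for that reason. The forecaster thought that C5 would take on radical-like character as the two halves draw close, and that the pyridyl ring on C5 should stabilise this character. From this it expected tighter partial bonds than in an unsubstituted boat, and it expected the barrier to be reduced by the ring as well. The ring nitrogen was thought to add nothing of weight to this general effect of an aryl group.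

The geometry comes before the energies. In the reactant the central bond of the chain is an ordinary single bond, with a C1-C3 distance of 1.54 Å at the reactant end of the path. The optimised saddle point has a C1-C3 distance of 2.16 Å at the transition state. On this breaking bond, the forecast of 2.12 Å for C1-C3 was 0.04 Å too short, which counts as a hit. The contact between the two methylene ends appears at the same saddle point with a C2-C7 distance of 2.17 Å. The forecast of 2.12 Å for C2-C7 was 0.05 Å too short, which counts as a hit. The product minimum has a C2-C7 distance of 1.55 Å at the product end of the path.

How far have the electrons moved at this geometry? For what comes next, bond orders are Wiberg bond orders in the IAO basis and charges are IAO charges, at B3LYP-D3(BJ)/def2-SVP. The two partial bonds across the ring show a C2-C7 bond order of 0.43 at the transition state and a C1-C3 bond order of 0.44. The four bonds along the two three-carbon halves are then read in pairs. The half that holds C6 shows a C6-C1 bond order of 1.45 and a C2-C6 bond order of 1.46. The half that holds C5 shows a C3-C5 bond order of 1.40 and a C5-C7 bond order of 1.41. As a measure of progress, the two forming and breaking bonds have made 49% of their change in bond order on average. The path has a single stage. Regarding the place of the saddle point on the path, the blind forecast that the transition state would be central holds: the transition state is central.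

The energies remain, and their convention is stated once: barriers are counted from the minimum at the reactant end of the path; unless something else is named they are given in enthalpy, in the gas phase, at ωB97M-V/def2-TZVP//B3LYP-D3(BJ)/def2-SVP. The two end minima of the computed path are separated by a reaction energy of 1.9 kcal/mol in enthalpy between the minima at the two ends of the path at ωB97M-V/def2-TZVP//B3LYP-D3(BJ)/def2-SVP in the gas phase. A continuum of a polar solvent was tried as well: going from the gas phase to the SMD (solvation model based on density) continuum model of acetonitrile at B3LYP-D3(BJ)/def2-SVP, in electronic energy, moves the barrier, counted from the reactant at its lowest located minimum, by 0.5 kcal/mol, which counts as about the same. The geometry level itself yields a barrier of 35.8 kcal/mol in enthalpy above the minimum at the reactant end of the path at B3LYP-D3(BJ)/def2-SVP in the gas phase. A second functional on the same geometries yields a barrier of 40.0 kcal/mol in enthalpy above the minimum at the reactant end of the path at M06-2X/def2-TZVP//B3LYP-D3(BJ)/def2-SVP in the gas phase. The climb to the boat saddle point finally comes out as a barrier of 42.1 kcal/mol in enthalpy above the minimum at the reactant end of the path at ωB97M-V/def2-TZVP//B3LYP-D3(BJ)/def2-SVP in the gas phase. Set against this value, the blind forecast of 38.0 kcal/mol for the barrier in enthalpy above the minimum at the reactant end of the path at ωB97M-V/def2-TZVP//B3LYP-D3(BJ)/def2-SVP in the gas phase was 4.1 kcal/mol too low.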